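I begin with what the forecaster could see. It saw the drawn structures, the list of bonds that change, and the questions put to it. It saw no number of the calculation. I want the same view before I look further.

The reaction is `NC(O)[O:2][CH2:3][O:6][CH3:8]>>NC(O)[O:2][CH3:8].[O:6]=[CH2:3]`. I read the reactant `NC(O)[O:2][CH2:3][O:6][CH3:8]`. The methylene carbon C3 sits between two oxygens, O2 and O6. O6 carries the methyl carbon C8. O2 is bonded to the carbon that bears the amino and hydroxyl groups. In the products, `[CH3:8][O:2]C(N)O` and `[CH2:3]=[O:6]`, the methyl group stands on O2. That fixes the changes. C8-O2 forms. C8-O6 breaks. C3-O2 breaks. C3-O6 rises to a double bond. The reacting atoms O2, C3, O6 and C8 form a ring of four atoms at the transition state.

Now the forecast. The forecaster reasoned that O2 would have to reach the methyl carbon from nearly the same side from which O6 departs. It thought that substitution at a saturated carbon should want the two oxygens on opposite sides. It expected the four-membered arrangement to be costly as well. The forecaster argued that no hydrogen transfer would ease the process. It judged that the neighbouring carbon with its amino and hydroxyl groups could give only limited help to negative charge on O2. From all this it expected a very high barrier.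

On the geometry, the forecaster pictured the methyl group as flattened and cation-like between the two oxygens. It expected the contact from C8 to O2 to be long, since the methyl group should be caught between the oxygens. It expected C3-O2 to be stretched well beyond a bonded length, with the formaldehyde unit largely formed. The forecaster concluded that the transition state would be late, since it thought the breaking bond advanced and the reaction endothermic.

The energies are electronic energies at B3LYP-D3/TZVP in the gas phase, each side as the set optimised it, each molecule on its own: the energies and the saddle point come from the RGD1 data set, which assigned the saddle point to this reaction with a trained classifier and reports no path followed from it at a DFT level. Ours are the bond orders (Wiberg, IAO basis) and the IAO charges, at B3LYP-D3(BJ)/def2-SVP on the set's geometries.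

I take the geometry of the four-atom ring, bond by bond. The methyl carbon comes up in the optimised saddle point with C8-O2 at 2.08 Å at the transition state and C8-O6 at 2.25 Å. On the new contact: the forecast of 2.00 Å for C8-O2 came out 0.08 Å too short, which counts as a hit. I move to the acetal bond. The computed structure has C3-O2 at 1.49 Å. The forecast of 2.15 Å for C3-O2 came out 0.66 Å too long.

How high is the climb? The calculation finds a 71.8 kcal/mol barrier above the reactant. For that height, the blind forecast of 88.0 kcal/mol for the barrier came out 16.2 kcal/mol too high. I note the other two energies. Between the two sides stands a reaction energy of 14.5 kcal/mol. For the back reaction there is a reverse barrier above the separate products that comes to 57.4 kcal/mol.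

How far has each bond come? I turn to the bond orders. For the two bonds at the methyl carbon: C8-O6 has made 60% of its change in bond order at the transition state, and C8-O2 has made 40% of its change in bond order. For the acetal bond, C3-O2 has made 17% of its change in bond order. On average the three forming and breaking bonds stand at 39% of their change in bond order. As to where the saddle point lies, the blind forecast that the transition state would be late does not hold: the saddle point is early.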